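In the step `O[C:3](NCC[CH3:4])=[O:5]>>O[C:3]1([OH:5])NCC[CH2:4]1`, the reactant `[CH3:4]CCN[C:3](=[O:5])O` is a carbamic acid. Its carbon C3 bears a hydroxyl group, a doubly bonded oxygen, O5, and a nitrogen that carries one hydrogen and a propyl chain. C3 is bonded to no other carbon in this molecule. The chain runs from the nitrogen through two methylene groups to C4, a methyl carbon, and H4 is one of the three hydrogens on C4. The neighbours of C4 are a methylene carbon and these three hydrogens, and no heteroatom is bonded to it. The reactant holds no ring. By its class are meant the steps of two public data sets, computed anew, that share its pattern of bonds formed, broken and changed in order between the same elements. All the reacting atoms, C3, C4, O5 and H4, lie in this one molecule, and the step adds and removes no atom, so reactant and product are isomers. Two bonds form and one breaks: C3-C4 forms, O5-H4 forms, and C4-H4 breaks. C3-O5 drops to a single bond. H4 thus passes from C4 to O5 in the same step in which C4 becomes attached to C3. At the saddle point the reacting atoms form a ring of four atoms. The hydroxyl group and the nitrogen on C3 keep their bonds to that carbon, and the nitrogen keeps its hydrogen. The product `O[C:3]1([OH:5])[CH2:4]CCN1` contains a new saturated five-membered ring of four carbons and one nitrogen. In it C3 bears two hydroxyl groups, one of them O5 with the former H4, and C4 is now a methylene carbon. Geometries from B3LYP-D3(BJ)/def2-SVP; on them electronic energies in the gas phase, barriers from the minimum at the reactant end of the path. At M06-2X/def2-TZVP this step's barrier is 85.5 kcal/mol, at ωB97M-V/def2-TZVP 84.6 kcal/mol: a move by -0.9 kcal/mol. Of its class 95 steps are computed alike: for them that move has a median of -0.4 kcal/mol, and eight of ten lie between -1.8 kcal/mol and +0.6 kcal/mol: this step lies inside that span. A small median move, -0.4 kcal/mol: what counts on a next step of this class computed alike is the allowance, 1.4 kcal/mol around the barrier at M06-2X/def2-TZVP with the median added: it held in eight of ten or more of these steps. On this step itself 85.5 kcal/mol with the median added gives 85.1 kcal/mol, 0.5 kcal/mol from the 84.6 kcal/mol at ωB97M-V/def2-TZVP: within that allowance; taken as it is, the barrier at M06-2X/def2-TZVP misses that at ωB97M-V/def2-TZVP by 0.9 kcal/mol; this step is one of the 95 steps counted.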